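In `C/[CH:2]=[N+:8](/C)[O-:7]`, C2 carries a methyl group and a hydrogen and is double-bonded to N8, which carries a second methyl group and O7 with its negative charge. In `COC(=O)C[C:4](C)=[CH2:1]`, C1 is a bare methylene end, while C4 carries a methyl group and a methylene link to the ester group.

The step as drawn is `C/[CH:2]=[N+:8](/C)[O-:7].COC(=O)C[C:4](C)=[CH2:1]>>COC(=O)C[C@@:4]1(C)[O:7][N:8](C)[C@H:2](C)[CH2:1]1`.

The step drawn here, read from left to right, is a 1,3-dipolar cycloaddition of a nitrone to an alkene.

Two bonds form, C2-C1 and O7-C4, and C2-N8 and C1-C4 each drop to a single bond. How high is the climb to the saddle point of this step? Which kind of energy carries that number, and from which starting point is it counted?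

Energies are given in electronic energy at ωB97M-V/def2-TZVP//B3LYP-D3(BJ)/def2-SVP in the gas phase and a barrier is counted from the separated molecules, unless something else is named. On that convention the calculation finds a barrier of 12.6 kcal/mol at ωB97M-V/def2-TZVP//B3LYP-D3(BJ)/def2-SVP in the gas phase, in electronic energy, above the separated molecules.

What happens to this number as the kind of energy changes? With zero-point energy included, the step has a barrier of 14.4 kcal/mol at ωB97M-V/def2-TZVP//B3LYP-D3(BJ)/def2-SVP in the gas phase, in electronic energy with zero-point energy, above the separated molecules.

The enthalpy of activation is the difference in heat content between the saddle point and the starting molecules at constant pressure. For this step the computed value is a barrier of 13.4 kcal/mol at ωB97M-V/def2-TZVP//B3LYP-D3(BJ)/def2-SVP in the gas phase, in enthalpy, above the separated molecules.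

Free energy comes next, and here the step has a barrier of 29.7 kcal/mol at ωB97M-V/def2-TZVP//B3LYP-D3(BJ)/def2-SVP in the gas phase, in free energy (harmonic, 1 atm), above the separated molecules. Treating the low modes separately leads to a barrier of 29.2 kcal/mol at ωB97M-V/def2-TZVP//B3LYP-D3(BJ)/def2-SVP in the gas phase, in free energy (low modes after Grimme, 1 atm), above the separated molecules.

What does the standard state do? The harmonic treatment now gives a barrier of 27.8 kcal/mol at ωB97M-V/def2-TZVP//B3LYP-D3(BJ)/def2-SVP in the gas phase, in free energy (harmonic, 1 M), above the separated molecules. With the low modes treated separately, the calculation arrives at a barrier of 27.3 kcal/mol at ωB97M-V/def2-TZVP//B3LYP-D3(BJ)/def2-SVP in the gas phase, in free energy (low modes after Grimme, 1 M), above the separated molecules.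

Must the count start from the separated molecules? The two partners also form a complex, and this minimum at the reactant end of the path is a starting point of its own. From there the step has a barrier of 21.3 kcal/mol at ωB97M-V/def2-TZVP//B3LYP-D3(BJ)/def2-SVP in the gas phase, in electronic energy, above the complex of the two partners. The same complex as zero also yields a barrier of 24.1 kcal/mol at ωB97M-V/def2-TZVP//B3LYP-D3(BJ)/def2-SVP in the gas phase, in free energy (low modes after Grimme, 1 atm), above the complex of the two partners.

How far apart do the two zeros lie on the geometry level? Counted from the complex of the two partners the barrier in electronic energy at B3LYP-D3(BJ)/def2-SVP in the gas phase is 12.6 kcal/mol higher than counted from the separated molecules. One caution: in a basis of this size each partner borrows the other's basis functions once the two are close, which lowers the complex and the transition state by a few kcal/mol against the separated molecules (basis-set superposition).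

Where does the step lead? The product `COC(=O)C[C@]1(C)C[C@@H](C)N(C)O1` holds a ring of five atoms.

The path has a -23.7 kcal/mol reaction energy at ωB97M-V/def2-TZVP//B3LYP-D3(BJ)/def2-SVP in the gas phase, in electronic energy, between the minima at the two ends of the path.

It also has a -16.9 kcal/mol reaction energy at B3LYP-D3(BJ)/def2-SVP in the gas phase, in electronic energy, between the minima at the two ends of the path.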